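In the reactant `C[C@@:5]12C[C@@](C)(C(F)(F)F)[C@@H:8]([CH:9]=[N:7]1)[N:2]=[N:1]2`, the bridgehead carbon C5 bears a methyl group, and the bridgehead carbon C8 bears a single hydrogen. The molecule is a bicycle with three bridges of two atoms each between its two bridgehead carbons. One bridge is all carbon: a methylene group stands on C5, and a quaternary carbon stands on C8. That quaternary carbon carries a methyl group and a trifluoromethyl group, and the methylene group links it to C5. A second bridge holds a carbon-nitrogen double bond, with N7 on C5 and C9 on C8; C9 carries one hydrogen, and N7 carries no substituent. The third bridge is the nitrogen-nitrogen double bond, with N1 on C5 and N2 on C8.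

In this step, C5-N1 and N2-C8 break, and the third bridge departs as dinitrogen `[N:2]#[N:1]`. In the same step, C5-N7 rises to a double bond, C9-N7 drops to a single bond, and C8-C9 rises to a double bond. N1-N2, a double bond as drawn in the reactant, is the triple bond of the departing molecule. The other product is `C[C:5]1=[N:7][CH:9]=[CH:8][C@](C)(C(F)(F)F)C1`, which has a single six-membered ring containing one nitrogen atom. The methyl group stays on C5, now the carbon of the carbon-nitrogen double bond. C8 and C9 keep their hydrogens and form the carbon-carbon double bond of the ring. The quaternary carbon keeps its methyl and trifluoromethyl groups and remains bonded to C8, and the methylene group still joins it to C5.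

For this reaction's class there is a card, counted over 40 reactions that we computed ourselves; as drawn, each is a retro-Diels-Alder loss of dinitrogen from the bicyclic adduct of an azine and an alkene, and each has a path that joins its two ends; all of them start from the adduct of a 1,2,4-triazine and a 1,1-disubstituted alkene. At ωB97M-V/def2-TZVP//B3LYP-D3(BJ)/def2-SVP in the gas phase, all energies are electronic; a barrier counts from the minimum at the reactant end of the path. Eight of ten barriers of the card lie between 9.3 kcal/mol and 11.2 kcal/mol; the median is 10.2 kcal/mol. With each member left out in turn, the median of the others misses its barrier by 0.7 kcal/mol on the mean and comes within two kcal/mol for 100% of them. Left out in its turn, this reaction is given 10.2 kcal/mol. The barrier from the calculation itself is 10.4 kcal/mol. Among the card's barriers this one lies inside the span that holds eight of ten. The estimate missed by 0.2 kcal/mol, too low; that is smaller than the card's mean error of 0.7 kcal/mol. At the saddle point, for C5-N1 eight of ten of the card's reactions have 1.80 Å to 1.87 Å, the card estimates 1.82 Å, and the calculation gives 1.80 Å; for N2-C8 eight of ten of the card's reactions have 1.77 Å to 1.84 Å, the card estimates 1.82 Å, and the calculation gives 1.85 Å. By how far its bonds have changed, this is an early transition state.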